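`O=c1o[cH:5][c:1](C(F)(F)F)[cH:8][cH:7]1.c1coc([C:6]#[CH:3])c1`

Two new sigma bonds have to be made, C7-C6 and C5-C3, and no bond of either molecule has to be broken outright. The labelled equation is `O=c1o[cH:5][c:1](C(F)(F)F)[cH:8][cH:7]1.c1coc([C:6]#[CH:3])c1>>O=C1O[C@H:5]2[C:1](C(F)(F)F)=[CH:8][C@@H:7]1[C:6](c1ccco1)=[CH:3]2`. In the ring compound `O=c1o[cH:5][c:1](C(F)(F)F)[cH:8][cH:7]1` the atoms C5, C1, C8 and C7 stand in a row: C5 is bonded to the ring oxygen, C1 bears the trifluoromethyl group, C8 carries one hydrogen, and C7 is bonded to the carbonyl carbon. The other molecule, `c1coc([C:6]#[CH:3])c1`, offers its triple bond; C6 is the alkyne carbon that bears the furyl ring and C3 is the terminal carbon with its hydrogen. C7 joins C6 and C5 joins C3, so a new six-membered carbocycle closes in the product `O=C1O[C@@H:5]2[CH:3]=[C:6](c3ccco3)[C@H:7]1[CH:8]=[C:1]2C(F)(F)F`, and the lactone unit remains as a bridge from C5 to C7. The drawn structures also show what happens to the unsaturated bonds. C8-C1 rises to a double bond, while C5-C1 and C8-C7 drop to single bonds. C6-C3 keeps a double bond out of its former triple bond, and the furyl group stays on C6.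

All stationary points of this step, the saddle point and the minima on both sides, were optimised at B3LYP-D3(BJ)/def2-SVP in the gas phase; each further level enters as a single point on those structures. How high is the barrier, and by how much does the number differ when another level evaluates the energies? As a convention, energies are given in electronic energy at B3LYP-D3(BJ)/def2-SVP in the gas phase, unless something else is named, and a barrier is counted from the separated molecules.

The shifts come before the absolute values, taken level by level. With the same functional name and the other basis set, set against B3LYP-D3(BJ)/def2-SVP, B3LYP-D3(BJ)/6-31G(d)//B3LYP-D3(BJ)/def2-SVP lowers the barrier, counted from the separated molecules, by 1.5 kcal/mol, both in electronic energy in the gas phase. For the second family of levels, starting with the basis set just used, set against B3LYP-D3(BJ)/def2-SVP, M06-2X/6-31G(d)//B3LYP-D3(BJ)/def2-SVP raises the barrier, counted from the separated molecules, by 5.2 kcal/mol, both in electronic energy in the gas phase. With the remaining basis set, set against B3LYP-D3(BJ)/def2-SVP, M06-2X/6-311+G(d,p)//B3LYP-D3(BJ)/def2-SVP raises the barrier, counted from the separated molecules, by 6.3 kcal/mol, both in electronic energy in the gas phase.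

The barriers themselves stand in the same order. The geometry's own level yields a barrier in electronic energy above the separated molecules at B3LYP-D3(BJ)/def2-SVP in the gas phase that comes to 13.7 kcal/mol. Next comes a barrier in electronic energy above the separated molecules at B3LYP-D3(BJ)/6-31G(d)//B3LYP-D3(BJ)/def2-SVP in the gas phase that comes to 12.2 kcal/mol. The third entry is a barrier in electronic energy above the separated molecules at M06-2X/6-31G(d)//B3LYP-D3(BJ)/def2-SVP in the gas phase that comes to 18.9 kcal/mol. The fourth entry is a barrier in electronic energy above the separated molecules at M06-2X/6-311+G(d,p)//B3LYP-D3(BJ)/def2-SVP in the gas phase that comes to 20.0 kcal/mol.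

What energy separates the bicyclic product from the two starting molecules? The optimisation level has a -41.2 kcal/mol reaction energy in electronic energy between the separate, relaxed molecules of the two sides at B3LYP-D3(BJ)/def2-SVP in the gas phase. Its partner level has a -41.8 kcal/mol reaction energy in electronic energy between the separate, relaxed molecules of the two sides at B3LYP-D3(BJ)/6-31G(d)//B3LYP-D3(BJ)/def2-SVP in the gas phase. The single points of the other family come out as a -44.1 kcal/mol reaction energy in electronic energy between the separate, relaxed molecules of the two sides at M06-2X/6-31G(d)//B3LYP-D3(BJ)/def2-SVP in the gas phase and a -40.7 kcal/mol reaction energy in electronic energy between the separate, relaxed molecules of the two sides at M06-2X/6-311+G(d,p)//B3LYP-D3(BJ)/def2-SVP in the gas phase.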